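`CO[C@H:5]1[C:7](=O)[CH:1]=[C:8]1Br`

The bonds to settle are C7-C5, C7-C1, C8-C5 and C1-C8, in `CO[C@H:5]1[C:7](=O)[CH:1]=[C:8]1Br>>CO/[CH:5]=[C:8](\Br)[CH:1]=[C:7]=O`. As drawn, from left to right, this step is an electrocyclic ring opening of a cyclobutenone to a vinylketene. The reactant is a four-membered carbon ring made of C5, C7, C1 and C8. C7 is the carbonyl carbon, C1 and C8 share the ring double bond, and C5 is the saturated ring carbon, a stereocentre bearing a methoxy group and one hydrogen. C8 carries the bromine, and C1 carries one hydrogen. C7-C5 breaks and the ring opens. C7-C1 rises to a double bond, and C7 ends up as the ketene carbon, doubly bonded to C1 and to its oxygen. C8-C5 rises to a double bond, with the methoxy group on C5 and the bromine on C8. C1-C8 drops to a single bond in the open chain of the product. All barriers rest on electronic energies from B3LYP-D3(BJ)/def2-SVP; as its zero a barrier has the reactant at its lowest located minimum; nothing was optimised in a solvent model: the gas-phase geometries are kept, and the energy in such a model is computed on them as they are. This step's barrier is 19.1 kcal/mol in the gas phase and 19.4 kcal/mol in a conductor-like polarizable continuum model of toluene: a change of +0.3 kcal/mol. In the class as counted, 919 steps, the shift of the barrier has +0.8 kcal/mol as its median and +0.3 kcal/mol to +1.1 kcal/mol as the span of eight in ten; this step is one of the counted; it lies at the lower edge of that span. Should a further step of the class come up, to get the barrier in the conductor-like model of toluene, add 0.8 kcal/mol to the one in the gas phase; the margin that goes with the estimate is 0.5 kcal/mol, the span's greatest distance from the median; the margin is as wide as the shift scatters in the class and says nothing of a model's accuracy; with 0.5 kcal/mol of margin on 0.8 kcal/mol, eight cases of ten share the sign of the shift, while its size runs from +0.3 kcal/mol to +1.1 kcal/mol. Worked through for this step, 19.1 kcal/mol plus 0.8 kcal/mol equals 19.9 kcal/mol; computed in the conductor-like model of toluene, the barrier is 19.4 kcal/mol, so that 0.5 kcal/mol lies between the two, inside the margin; with nothing added the gap would be 0.3 kcal/mol: on this step the rule does worse than leaving the barrier as it is.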